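Take nothing on trust, and start with what the drawing shows. At the reactant end of the path stands `C=C(C)C(C[Si](C)(C)C)=[N+]=[N-]`, and the whole step reads `C[Si](C)(C)C[C:3]([C:6](C)=[CH2:2])=[N+:9]=[N-:5]>>C[Si](C)(C)C[C:3]1=[C:6](C)[CH2:2][N:5]=[N:9]1`. The step drawn here, read from left to right, is a 1,5-electrocyclisation of a vinyldiazo compound to a 3H-pyrazole.

Read the left side atom by atom. A methylene carbon joins C3 to a silicon atom, and that silicon carries three methyl groups. C3 is also bonded to C6 by a single bond and to N9 by a double bond. C6 holds a methyl group and is double-bonded to the terminal methylene carbon C2. N9 carries the formal positive charge and the terminal nitrogen N5 the formal negative charge. The chain C2, C6, C3, N9, N5 therefore has five atoms, with C2 at one end and N5 at the other.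

Now the right side. C2 and N5 are bonded, so a five-membered ring closes, made of C3, C6, C2, N5 and N9, and both formal charges are gone. One new bond is drawn: C2-N5 forms, and no bond breaks. In the drawing, C3-N9 drops to a single bond, C2-C6 drops to a single bond, and C6-C3 rises to a double bond. N9-N5 is drawn double on both sides.

A drawing gives no distances, no energies and no place for the transition state. Those have to come from the calculation. Energies are given in electronic energy at B3LYP-D3(BJ)/def2-SVP in the gas phase, unless something else is named, and a barrier is counted from the minimum at the reactant end of the path. Bond orders are Wiberg bond orders in the IAO basis.

Start with the pair that must join. What separates C2 from N5 on the climb? 26% into the stretch of the path in which the bonds change, the electronic energy at B3LYP-D3(BJ)/def2-SVP in the gas phase stands at 20.3 kcal/mol above the minimum at the reactant end of the path; C2-N5 is 2.37 Å long (bond order 0.27).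

Look next at the saddle point between C2 and N5. Where does the transition state lie? The transition state lies at 39% of the stretch of the path in which the bonds change. How high does that saddle point stand? The calculation finds a barrier of 22.3 kcal/mol in electronic energy above the minimum at the reactant end of the path at B3LYP-D3(BJ)/def2-SVP in the gas phase. Beside it stands a barrier of 23.0 kcal/mol in electronic energy above the minimum at the reactant end of the path at ωB97M-V/def2-TZVP//B3LYP-D3(BJ)/def2-SVP in the gas phase. And how far has the bond change come at that saddle point? Judged by how far the bond change has come at the transition state, 37% (under 40% early, over 60% late), the transition state is early; the per cent of the stretch says where it lies on the way, which is another measure. The path runs in one stage.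

At what place on the stretch does C2-N5 reach the middle of its change? C2-N5 is half changed at 48% of the stretch of the path in which the bonds change.

Back to C2 and N5 once again, past the saddle point: what do they show now? 75% into the stretch of the path in which the bonds change, the electronic energy at B3LYP-D3(BJ)/def2-SVP in the gas phase stands at 8.3 kcal/mol above the minimum at the reactant end of the path; C2-N5 is 1.86 Å long (bond order 0.81). The point at 75% of that stretch is not the path's end: its energy stands 21.5 kcal/mol above the minimum at the product end of the path. The calculation gives a -13.2 kcal/mol reaction energy in electronic energy between the minima at the two ends of the path at B3LYP-D3(BJ)/def2-SVP in the gas phase.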